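Seeing `N#C/[CH:7]=[CH:4]\[CH:2]=[CH2:9].C[C:6]#[C:5]C#N>>C[C:6]1=[C:5](C#N)[CH2:9][CH:2]=[CH:4][C@@H:7]1C#N`, the forecaster thought of the two cyano groups at once, one on each molecule. As drawn, from left to right, this step is a Diels-Alder reaction with an alkyne as the dienophile. Partner A is `[CH2:9]=[CH:2]/[CH:4]=[CH:7]\C#N`, which bears C2, C4, C7 and C9, and partner B is `C[C:6]#[C:5]C#N`, which bears C5 and C6.

Let us read the drawing slowly before we go on. C7 carries a cyano group, C9 is a bare methylene end, C5 carries the second cyano group and C6 carries a methyl group. Two bonds form, C9-C5 and C7-C6, and a ring of six atoms closes. C2-C4 rises to a double bond, while C9-C2 and C4-C7 drop to single bonds and C5-C6 drops from a triple to a double bond.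

Now we follow the forecaster's reasoning. The forecaster reasoned that the cyano group on C5 should make the alkyne a mild acceptor. It argued that the cyano group on C7 would take electron richness from partner A, and it judged the pairing poorly matched. It reasoned that the linear triple bond would have to bend, and it expected both effects to push the barrier up.

For the lengths, the forecaster mistook C9 for the nucleophilic end of partner A, though the cyano group on C7 makes C9 the electrophilic end. On that mistaken premise, it expected C9 to reach toward C5, so that C9-C5 should be the shorter and more advanced bond. It expected C7-C6 to be the longer one, since C7 and C6 would be less inclined to bond. The forecaster assumed that trading two pi bonds for two sigma bonds should release energy, and it concluded that the transition state would be central.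

Now we turn to the calculation, and we begin with the terms: here the level is ωB97M-V/def2-TZVP//B3LYP-D3(BJ)/def2-SVP in the gas phase, energies are told in electronic energy and a barrier is measured from the separated molecules, save where something else is named. Let us start with the orbitals of the separate partners, which offer a gap of 5.8 eV from the HOMO of partner A to the LUMO of partner B at B3LYP-D3(BJ)/def2-SVP and a gap of 5.6 eV from the HOMO of partner B to the LUMO of partner A at B3LYP-D3(BJ)/def2-SVP.

Next we ask what it costs to reshape each partner. Partner A takes 18.7 kcal/mol of electronic energy to distort partner A into its transition-state shape at B3LYP-D3(BJ)/def2-SVP in the gas phase. Partner B takes 16.3 kcal/mol of electronic energy to distort partner B into its transition-state shape at B3LYP-D3(BJ)/def2-SVP in the gas phase. Against these the calculation sets an electronic interaction energy of -13.1 kcal/mol between the two distorted partners at the transition state at B3LYP-D3(BJ)/def2-SVP in the gas phase. The 18.7 kcal/mol of electronic energy to distort partner A, the 16.3 kcal/mol of electronic energy to distort partner B and the electronic interaction energy of -13.1 kcal/mol between them add up to the barrier of 21.9 kcal/mol in electronic energy above the separated molecules at B3LYP-D3(BJ)/def2-SVP in the gas phase.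

How high is the climb on our home scale? The calculation gives a barrier of 26.5 kcal/mol at ωB97M-V/def2-TZVP//B3LYP-D3(BJ)/def2-SVP in the gas phase, in electronic energy, above the separated molecules. The blind forecast of 26.0 kcal/mol for the barrier in electronic energy above the separated molecules at ωB97M-V/def2-TZVP//B3LYP-D3(BJ)/def2-SVP in the gas phase came out 0.5 kcal/mol too low, which counts as a hit. For the whole step we write a -58.5 kcal/mol reaction energy at ωB97M-V/def2-TZVP//B3LYP-D3(BJ)/def2-SVP in the gas phase, in electronic energy, between the separate, relaxed molecules of the two sides on the board.

Now we look at the saddle point itself, which has a single imaginary frequency of 457i cm-1. Take C9-C5: the path ends with C9-C5 at 1.51 Å at the product end of the path, and the optimised structure has C9-C5 at 2.27 Å at the transition state. The forecast of 2.15 Å for C9-C5 came out 0.12 Å too short, which counts as a hit. Now take C7-C6: the path ends with C7-C6 at 1.52 Å at the product end of the path, and the saddle point has C7-C6 at 2.32 Å at the transition state. The forecast of 2.40 Å for C7-C6 came out 0.08 Å too long, which counts as a hit. C9-C5 at the transition state, 2.27 Å, is shorter than C7-C6, 2.32 Å.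

How far have the bonds come? As for our terms here, the bond orders are of Wiberg's kind, in the IAO basis and the charges are IAO charges, at B3LYP-D3(BJ)/def2-SVP. The new bonds stand at a C9-C5 bond order of 0.30 at the transition state and a C7-C6 bond order of 0.28. The old bonds of partner A stand at a C2-C4 bond order of 1.37, a C9-C2 bond order of 1.53 and a C4-C7 bond order of 1.46. The alkyne keeps a C5-C6 bond order of 2.30. The two forming bonds have made 29% of their change in bond order on average. The path has a single stage, and along the path C9-C5 and C7-C6 change together. The blind forecast that the transition state would be central does not hold: the saddle point is early.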